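`Br[C:8](=[CH2:2])[CH:1]=[O:6].C1C[CH:5]=[CH:3]O1`

Bromine sits directly on C8 of `Br[C:8](=[CH2:2])[CH:1]=[O:6]`, and C8 stands between the terminal methylene C2 and the aldehyde carbon C1, which carries O6. In `C1C[CH:5]=[CH:3]O1`, a five-membered ring, the ring oxygen sits directly on C3, while C5, the other alkene carbon, carries a ring methylene and one hydrogen. Written as one step, the change is `Br[C:8](=[CH2:2])[CH:1]=[O:6].C1C[CH:5]=[CH:3]O1>>Br[C:8]1=[CH:1][O:6][C@H:3]2OCC[C@H:5]2[CH2:2]1`. The step drawn here, read from left to right, is a hetero-Diels-Alder reaction of a heterodiene with an alkene.

The heterodiene is the four-atom chain C2, C8, C1, O6 of the bromo aldehyde, with bromine on C8 and hydrogen on C1, its two inner atoms. The alkene is the C5-C3 double bond of the ring, and each of its carbons carries one hydrogen. Two bonds form: C2-C5 joins the methylene end of the chain to the alkene carbon that carries the ring methylene, and O6-C3 joins the aldehyde oxygen to the alkene carbon that already carries the ring oxygen. Four drawn bonds change their order. C2-C8 drops to a single bond, C1-O6 drops to a single bond, and C5-C3 drops to a single bond, while C8-C1 rises to a double bond. At the saddle point the reacting atoms form a ring of six atoms, and the transition state is endo.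

New in the product is a six-membered ring holding one oxygen, fused to the five-membered ring along C5-C3. C3 now bears two oxygens and one hydrogen, and the bromine stays on C8, at the new double bond. The geometries come from B3LYP-D3(BJ)/def2-SVP; the barriers, electronic energies in the gas phase, count from the separated molecules. This step's barrier reads 13.6 kcal/mol at M06-2X/def2-TZVP and 14.2 kcal/mol at ωB97M-V/def2-TZVP, a move by +0.6 kcal/mol. Of its class 153 steps are computed alike: for them that move has a median of +0.4 kcal/mol, and eight of ten lie between 0.0 kcal/mol and +0.8 kcal/mol: this step lies inside that span. A small median move, +0.4 kcal/mol: what counts on a next step of this class computed alike is the allowance, 0.4 kcal/mol around the barrier at M06-2X/def2-TZVP with the median added: it held in eight of ten or more of these steps. On this step itself 13.6 kcal/mol with the median added gives 14.0 kcal/mol, 0.2 kcal/mol from the 14.2 kcal/mol at ωB97M-V/def2-TZVP: within that allowance; with nothing added the two barriers lie 0.6 kcal/mol apart; this step is itself among the 153 steps counted.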